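How do I read this boron step from its structures, and what becomes of its reaction energy?

Start with the ring of six atoms in which the bonds change, marked by the labels in the reaction as drawn: `C[B:4](C)[O:8][CH:7]=[CH2:5].C[C@H](CC#N)[CH:3]=[O:1]>>C[C@H](CC#N)[C@H:3]([CH2:5][CH:7]=[O:8])[O:1][B:4](C)C`. As drawn, from left to right, this step is an aldol addition of a boron enolate to an aldehyde over a ring of six in which boron passes from the enolate's oxygen to the aldehyde's.

On the left stand two molecules. One is the boron enolate `[CH2:5]=[CH:7][O:8][B:4](C)C`: O8 links B4 to the vinyl carbon C7, and C5 is the methylene end of the vinyl group. B4 bears two methyl groups. The other molecule is the aldehyde `C[C@@H]([CH:3]=[O:1])CC#N`, whose carbonyl group consists of C3 and O1. Next to C3 stands a stereocentre with a methyl group and a cyanomethyl arm.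

On the right stands one molecule, the product `C[B:4](C)[O:1][C@@H:3]([CH2:5][CH:7]=[O:8])[C@H](C)CC#N`. Two bonds are new there: C5-C3 forms between the methylene end and the carbonyl carbon, and B4-O1 forms between boron and the aldehyde's oxygen. One bond is gone: O8-B4 breaks. Across the drawing, C5-C7 drops to a single bond, C7-O8 rises to a double bond, and O1-C3 drops to a single bond. The product's aldehyde group consists of C7 and O8, and O1 is now a boron-bound oxygen. C3 is a new stereocentre, drawn with a defined configuration, beside the one that the aldehyde brought.

Both reaction energies are taken between the separate, relaxed molecules of the two sides, the reactant side's energy being taken off the product side's; in this class two molecules become one; everything here is at B3LYP-D3(BJ)/def2-SVP in the gas phase, the geometries and harmonic frequencies too; 298.15 K, every species an ideal gas at 1 atm; the entropy term means minus the temperature times the entropy of the product side less that of the reactant side, so lost entropy shows as a plus. The electronic reaction energy of this step, -27.9 kcal/mol, becomes -11.2 kcal/mol in free energy: the correction amounts to +16.7 kcal/mol. The entropy term alone comes to +13.9 kcal/mol: the product is one molecule where two moved and turned freely, and that motion is now vibration; zero-point energy and thermal enthalpy make up the other +2.8 kcal/mol of the correction. For the 30,148 computed steps of whatever class in which two molecules become one, the largest with 28 non-hydrogen atoms, the median of the corrections is +18.1 kcal/mol and four in five fall between +16.0 kcal/mol and +19.8 kcal/mol; a step of an unknown class can go by the rule by the count of molecules: add 18.1 kcal/mol to its electronic reaction energy, with a margin of 2.1 kcal/mol. The margin is too narrow for some kinds of joining, though, whose correction is only about 15 kcal/mol. In this class by itself 70 steps are counted: a median correction of +16.3 kcal/mol, with four in five from +15.0 kcal/mol to +16.9 kcal/mol; this step's own correction lies inside that range. For a further step of the class: add 16.3 kcal/mol to its electronic reaction energy to obtain the one in free energy; margin 1.3 kcal/mol, and at least four in five of the counted corrections lie that near the median; both margins are on the correction between the two kinds of energy, neither on the level's own error. On this step the rule by the count of molecules gives -9.8 kcal/mol against -11.2 kcal/mol computed: 1.4 kcal/mol apart, inside the count's margin of 2.1 kcal/mol. By the class's median, -27.9 kcal/mol plus 16.3 kcal/mol, the estimate for this step is -11.6 kcal/mol: a gap of 0.4 kcal/mol to the computed -11.2 kcal/mol, inside the class's margin of 1.3 kcal/mol; here the class's rule comes nearer.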